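Start with the two rings as drawn: `CC[C:1]1=[CH:6][CH2:5][N:3]=[N:4][C@@H:7]1c1ccccc1` and `F[C:1]1=[CH:6][CH2:5][N:3]=[N:4][C@H:7]1c1ccccc1`. Each is a six-membered ring with a double bond between N3 and N4, a methylene at C5, a phenyl group on C7 and a double bond between C1 and C6. The two differ in one group: C1 carries an ethyl group in one member and a fluorine in the other. Both lose dinitrogen, as in `CC[C:1]1=[CH:6][CH2:5][N:3]=[N:4][C@@H:7]1c1ccccc1>>CC/[C:1]([CH:6]=[CH2:5])=[CH:7]/c1ccccc1.[N:3]#[N:4]`. C5-N3 and C7-N4 break, C5-C6 and C1-C7 each rise to a double bond, N3-N4 rises to a triple bond, and C6-C1 drops to a single bond. So the varied group sits on an atom whose bonds change, and that atom is joined to C7, which loses its bond to nitrogen.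

The forecaster reasoned that an ethyl group on C1 would act as a mild donor and support the forming conjugated system. It argued that a fluorine on C1 would pull electron density out of the ring skeleton. The forecaster expected partial positive character to build near C7 as C7-N4 stretched, and it judged that a fluorine next door would make that charge harder to carry. The forecaster thought that donation from a fluorine lone pair would already be present in the reactant and would gain little on the way to the transition state. The forecaster concluded that the ethyl member would have the lower barrier, and it guessed a figure for the gap between the two.

Unless something else is named, an energy here is an electronic energy at ωB97M-V/def2-TZVP on geometries from B3LYP-D3(BJ)/def2-SVP in the gas phase, and a barrier is counted from the reactant at its lowest located minimum. Now the two barriers. The blind forecast that the ethyl member would have the lower barrier does not hold: the barrier in electronic energy above the reactant at its lowest located minimum at ωB97M-V/def2-TZVP//B3LYP-D3(BJ)/def2-SVP in the gas phase for the ethyl member, 14.8 kcal/mol, is higher than that for the fluoro member, 12.9 kcal/mol. The blind forecast of 1.5 kcal/mol for the gap by which the ethyl member would lie below the other, both barriers taken in electronic energy above the reactant at its lowest located minimum at ωB97M-V/def2-TZVP//B3LYP-D3(BJ)/def2-SVP in the gas phase, came out 3.4 kcal/mol too large. In the calculation, the barrier in electronic energy above the reactant at its lowest located minimum at ωB97M-V/def2-TZVP//B3LYP-D3(BJ)/def2-SVP in the gas phase of the fluoro member lies 1.9 kcal/mol below that of the ethyl member.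

Next comes the transition state of each member. Bond orders are Wiberg bond orders in the IAO basis, at B3LYP-D3(BJ)/def2-SVP. The group stands on C1, which is bonded to C7. The breaking bond at C7 is C7-N4. The two members are about the same in the C7-N4 distance and the mean share of their change in bond order that the two breaking bonds have made, all at the transition state. The other breaking bond is C5-N3. C5-N3 at the transition state of the ethyl member, 1.74 Å, is longer than that bond at the transition state of the fluoro member, 1.68 Å. Within the ethyl member, C7-N4 at the transition state of the ethyl member, 1.98 Å, is longer than C5-N3, 1.74 Å. In the fluoro member, C5-N3 at the transition state of the fluoro member, 1.68 Å, is shorter than C7-N4, 1.99 Å.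

How evenly do the two bonds go? The synchronicity at the transition state of the fluoro member, 0.75, is smaller than that at the transition state of the ethyl member, 0.83. And where on the path does the saddle point sit? The transition state is early in both members.

Each step ends in an open-chain diene and dinitrogen. The reaction energy in electronic energy between the separate, relaxed molecules of the two sides at ωB97M-V/def2-TZVP//B3LYP-D3(BJ)/def2-SVP in the gas phase for the fluoro member, -40.0 kcal/mol, is lower than that for the ethyl member, -36.0 kcal/mol.

The method that supplied the geometries has barriers of its own. The barrier in electronic energy above the reactant at its lowest located minimum at B3LYP-D3(BJ)/def2-SVP in the gas phase for the ethyl member, 10.3 kcal/mol, is higher than that for the fluoro member, 8.2 kcal/mol.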